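`CC(=O)[N-:8][N+:6](C)=[CH2:7].C[C:4]#[C:5]CO`

Which bonds have to be made and broken when these two molecules react, and what sits at each reacting atom?

The bonds to make are C7-C5 and N8-C4, and the multiple bonds to give up are C7-N6 and C5-C4, in the reaction as drawn: `CC(=O)[N-:8][N+:6](C)=[CH2:7].C[C:4]#[C:5]CO>>CC(=O)[N:8]1[N:6](C)[CH2:7][C:5](CO)=[C:4]1C`. The step drawn here, read from left to right, is a 1,3-dipolar cycloaddition of an azomethine imine to an alkyne.

One molecule is `[CH2:7]=[N+:6](C)[N-:8]C(C)=O`, and its reacting chain runs from N8 through N6 to C7. N8 carries a formal negative charge and an acetyl group. N6, the middle atom of the chain, carries a formal positive charge and a methyl group, and it stands in a double bond to C7. C7 is a methylene end with two hydrogens and no other substituent.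

The other molecule is `C[C:4]#[C:5]CO`, a small alkyne with a triple bond between C4 and C5. C4 bears a methyl group. C5 bears a hydroxymethyl group, and the oxygen of that group stays outside the bond changes.

Now pair the ends. The methylene end C7 meets C5, the alkyne carbon with the hydroxymethyl group, and C7-C5 forms. N8 meets C4, the alkyne carbon with the methyl group, and N8-C4 forms. C7-N6 drops to a single bond. C5-C4 drops to a double bond. The bond between the two nitrogens stays in place, and so do the acetyl group and the methyl group on them.

What is new in the product, `CC(=O)[N:8]1[C:4](C)=[C:5](CO)[CH2:7][N:6]1C`, is a five-membered ring of N8, N6, C7, C5 and C4, with a double bond between C4 and C5 and with neither nitrogen bearing a formal charge.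

B3LYP-D3(BJ)/def2-SVP for energies, geometries and harmonic frequencies alike, ideal gases at 298.15 K and 1 atm each; in this class two molecules meet at the saddle point, and barriers count from the separated molecules. A Gibbs free energy of activation adds to the electronic barrier the changes in zero-point energy, thermal enthalpy and, times minus the temperature, entropy. A correction of +15.5 kcal/mol leads from 8.5 kcal/mol in electronic energy to 24.0 kcal/mol in free energy. Two molecules become one unit at the saddle point, so free motion turns into vibration: the entropy term alone comes to +14.9 kcal/mol. Over 54 counted reactions of the class: a median of +13.2 kcal/mol, +11.7 kcal/mol to +15.0 kcal/mol for four in five; here it lies over that range. Among these reactions a correction of +13.2 kcal/mol brought the electronic barrier to the one in free energy, within a margin of 1.8 kcal/mol, in at least four cases in five. For this reaction the sum is 21.7 kcal/mol, the computed barrier 24.0 kcal/mol: a gap of 2.3 kcal/mol, outside the margin.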